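`C=C/[CH:4]=[C:2](c1ccccc1)\[CH:7]=[CH:6]/[CH3:8]`

You have one bond to make, H8-C4, and one bond to break, H8-C8, in this reaction: `C=C/[CH:4]=[C:2](c1ccccc1)\[CH:7]=[CH:6]/[CH3:8]>>C=C[CH2:4]/[C:2](c1ccccc1)=[CH:7]\[CH:6]=[CH2:8]`. As drawn, from left to right, this step is a [1,5]-sigmatropic hydrogen shift.

What is the reactant? Read along its chain and you find an open triene with a phenyl group on it. An unlabelled vinyl group stands on C4, C4 is double-bonded to C2, C2 is single-bonded to C7, C7 is double-bonded to C6, and C6 is single-bonded to C8. What sits on these atoms? C8 is a methyl carbon, and H8 is one of its three hydrogens. C6 and C7 carry one hydrogen each. C2 carries the phenyl group and no hydrogen. C4 carries one hydrogen beside its vinyl group.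

Where do you find the two reacting ends? C8 and C4 are the two ends of the five-carbon stretch C8, C6, C7, C2, C4, and you see no bond between them in the reactant. Does that stretch stay as drawn? You can read off that it does not. C8-C6 rises to a double bond, and C7-C2 rises to a double bond. C6-C7 drops to a single bond, and C2-C4 drops to a single bond. The phenyl group on C2 and the vinyl group on C4 are drawn the same on both sides.

What is new in the product? C4 bears the former H8 as its second hydrogen, and it is a methylene carbon between the vinyl group and C2. A new diene runs from C2 through C7 and C6 to a methylene end at C8, with the phenyl group on C2.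

Counted from the reactant at its lowest located minimum; in this class one molecule passes through the saddle point; all at B3LYP-D3(BJ)/def2-SVP in the gas phase, the geometries and harmonic frequencies too. Zero-point energy is what a molecule's vibrations keep at absolute zero; a barrier takes in its change from starting point to saddle point. This reaction's barrier: 37.4 kcal/mol in electronic energy, 34.5 kcal/mol with zero-point energy; the correction is -2.9 kcal/mol. Over 610 counted reactions of the class: a median of -3.0 kcal/mol, -3.5 kcal/mol to -2.4 kcal/mol for four in five. For a further reaction of the class: its electronic barrier less 3.0 kcal/mol, margin 0.6 kcal/mol: enough in at least four of five counted reactions. Here: 34.4 kcal/mol with the median correction, 34.5 kcal/mol by the calculation: 0.1 kcal/mol apart, inside the margin.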